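Start with the drawing and with nothing else: `N#C[C:9]1(C#N)[CH2:2][N:4]1c1ccco1>>N#C[C-:9](C#N)[N+:4](c1ccco1)=[CH2:2]`. On the left stands a three-membered ring with one nitrogen and two carbons. C9 carries two cyano groups. C2 carries two hydrogens and no other substituent. N4 carries a furan ring, joined through the ring carbon next to the furan oxygen. On the right the three-membered ring is gone: C9 holds the formal negative charge and still carries both cyano groups, while N4 holds the formal positive charge and keeps the furan ring.

As drawn, from left to right, this step is a ring opening of an aziridine to an azomethine ylide.

Two things change in the drawing. C9-C2 breaks. N4-C2 rises to a double bond. C2 stands in both of these bonds. The drawing grants nothing beyond that, and a sceptic will take nothing beyond that from it. It names no energy, and it gives no place on the path for the saddle point. So the questions stay open. How high is the top of the climb? Where along the stretch in which the bonds change does the transition state stand? What length and what bond order does C9-C2 have at each point we stop at?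

Answers need a convention. For all that comes, unless something else is named, an energy here is an electronic energy at B3LYP-D3(BJ)/def2-SVP in the gas phase, and a barrier is counted from the minimum at the reactant end of the path. By bond order is meant the Wiberg bond order in the IAO basis, by charge the IAO charge.

Take C9-C2, the bond that has to go. How long is it partway up the climb, how much of its bond order is left, and where does the energy stand? 25% into the stretch of the path in which the bonds change, the electronic energy at B3LYP-D3(BJ)/def2-SVP in the gas phase stands at 17.3 kcal/mol above the minimum at the reactant end of the path; C9-C2 is 1.74 Å long (bond order 0.79).

Where, then, is the top? The transition state lies at 64% of the stretch of the path in which the bonds change. Judged by how far the bond changes have come, the transition state is central.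

And the bond at hand: where along the stretch does C9-C2 reach the midpoint of its change? C9-C2 reaches half of its change at 58% of the stretch of the path in which the bonds change.

How high is the top? The calculation finds a barrier of 26.7 kcal/mol in electronic energy above the minimum at the reactant end of the path at B3LYP-D3(BJ)/def2-SVP in the gas phase. Beside it stands a barrier of 34.5 kcal/mol in electronic energy above the minimum at the reactant end of the path at ωB97M-V/def2-TZVP//B3LYP-D3(BJ)/def2-SVP in the gas phase.

Back to the atoms, then. How long is C9-C2 where the stretch closes, and what bond order remains to it there? 100% into the stretch of the path in which the bonds change, the electronic energy at B3LYP-D3(BJ)/def2-SVP in the gas phase stands at 21.4 kcal/mol above the minimum at the reactant end of the path; C9-C2 is 2.21 Å long (bond order 0.26). At 100% of that stretch the path is not yet at its end: the energy there lies 20.7 kcal/mol above the minimum at the product end of the path. The calculation closes with a reaction energy in electronic energy between the minima at the two ends of the path at B3LYP-D3(BJ)/def2-SVP in the gas phase that comes to 0.7 kcal/mol. B3LYP-D3(BJ)/def2-SVP puts this step's reaction energy too low: on the same geometries ωB97M-V/def2-TZVP gives +9.7 kcal/mol.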